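I start with `C[N-:5][N+:2](=[CH2:4])/[CH:8]=N/N` and read the groups off the drawing. N2 carries a formal positive charge. It is double-bonded to the methylene carbon C4, single-bonded to C8, and single-bonded to N5. N5 carries the formal negative charge and a methyl group. C8 is a methine carbon, and it is double-bonded to a nitrogen that bears an amino group.

Now the product, `C[N:5](/[CH:8]=N/N)[N:2]=[CH2:4]`. C8 sits on N5. So N5-C8 forms and C8-N2 breaks. The whole carbon group moves from one nitrogen to its neighbour. Both formal charges are gone in the drawing. N5 keeps its methyl group, and N2 keeps its methylene partner C4.

That is the step. I commit to it: one shift, one saddle point, a minimum on either side of it.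

What do I want to know next? How high is the climb from the reactant minimum? How does the number read when the level is changed and the structures are kept? I need a convention before any energy enters: what follows is electronic energy at B3LYP-D3(BJ)/def2-SVP in the gas phase wherever nothing else is named, with each barrier counted from the minimum at the reactant end of the path.

I take the geometry's own level as the reference. The saddle point gives a 53.2 kcal/mol barrier in electronic energy above the minimum at the reactant end of the path at B3LYP-D3(BJ)/def2-SVP in the gas phase. The product side closes the step with a reaction energy of -18.1 kcal/mol in electronic energy between the minima at the two ends of the path at B3LYP-D3(BJ)/def2-SVP in the gas phase.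

Next I keep the basis set and leave the dispersion term out. I get a 52.8 kcal/mol barrier in electronic energy above the minimum at the reactant end of the path at B3LYP/def2-SVP//B3LYP-D3(BJ)/def2-SVP in the gas phase. As for the shift, in electronic energy in the gas phase, the change from B3LYP-D3(BJ)/def2-SVP to B3LYP/def2-SVP//B3LYP-D3(BJ)/def2-SVP moves the barrier, counted from the minimum at the reactant end of the path, by 0.4 kcal/mol, which counts as about the same.

Then I turn to the two levels with the other basis set, one at a time. The single points yield a 51.9 kcal/mol barrier in electronic energy above the minimum at the reactant end of the path at M06-2X/def2-TZVP//B3LYP-D3(BJ)/def2-SVP in the gas phase. Set against the reference, in electronic energy in the gas phase, the change from B3LYP-D3(BJ)/def2-SVP to M06-2X/def2-TZVP//B3LYP-D3(BJ)/def2-SVP lowers the barrier, counted from the minimum at the reactant end of the path, by 1.3 kcal/mol. The same level has a reaction energy of -19.3 kcal/mol in electronic energy between the minima at the two ends of the path at M06-2X/def2-TZVP//B3LYP-D3(BJ)/def2-SVP in the gas phase.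

One level remains. Here I find a 52.2 kcal/mol barrier in electronic energy above the minimum at the reactant end of the path at ωB97M-V/def2-TZVP//B3LYP-D3(BJ)/def2-SVP in the gas phase. With it comes a reaction energy of -19.8 kcal/mol in electronic energy between the minima at the two ends of the path at ωB97M-V/def2-TZVP//B3LYP-D3(BJ)/def2-SVP in the gas phase. For the shift, in electronic energy in the gas phase, the change from B3LYP-D3(BJ)/def2-SVP to ωB97M-V/def2-TZVP//B3LYP-D3(BJ)/def2-SVP moves the barrier, counted from the minimum at the reactant end of the path, by 1.0 kcal/mol, which counts as about the same.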